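I begin at the reactant end, where every bond stands as drawn. The reaction is `CC[S-:3].C[N+:1](C)(C)[CH3:2]>>CC[S:3][CH3:2].C[N:1](C)C`. The step drawn here, read from left to right, is a bimolecular nucleophilic substitution at an onium salt by an anion.

I read the left side. The anion is `CC[S-:3]`. S3 carries the negative charge and has an ethyl group. That ethyl group stays on S3. The cation is `C[N+:1](C)(C)[CH3:2]`. N1 carries the positive charge and has four methyl groups. One of those groups is C2. The other three stay on N1.

Now the right side. The products are the sulfide `CC[S:3][CH3:2]` and the amine `C[N:1](C)C`. Both are neutral as drawn. The left side has an anion and a cation, and the right side has two neutral molecules. S3 now has two carbons, the ethyl carbon and C2. N1 has three methyl groups.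

So I have two bonds to watch. S3-C2 forms. C2-N1 breaks. C2 has one heavy neighbour on each side of the arrow: N1 on the left, S3 on the right. The carbon skeleton of the ethyl group keeps all its bonds.

I commit to that reading and fix my terms. The level is B3LYP-D3(BJ)/ma-def2-SVP (with p functions on hydrogen) in a conductor-like polarizable continuum model of acetonitrile, the energies are given in electronic energy and a barrier is counted from the complex of the two partners, unless something else is named; the geometries were optimised in that medium too. By bond order is meant the Wiberg bond order in the IAO basis.

The path runs in one stage. I walk it from the reactant end. My eyes go to C2 and its two bonds, S3-C2 and C2-N1. At 28% of the stretch of the path in which the bonds change, the electronic energy at B3LYP-D3(BJ)/ma-def2-SVP (with p functions on hydrogen) in a conductor-like polarizable continuum model of acetonitrile is 20.5 kcal/mol above the complex of the two partners, with S3-C2 at 2.61 Å (bond order 0.23), C2-N1 at 1.82 Å (0.66).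

I note that point and keep walking. C2 is still the atom to watch.

Where does the transition state lie? The transition state comes at 47% of the stretch of the path in which the bonds change. And where does it stand by bond order? The two forming and breaking bonds have made 51% of their change in bond order at the transition state, on average: by that measure (under 40% early, over 60% late) it is central; where it lies on the way, in per cent of the stretch, is another measure.

I want the height next. How high is the barrier? The calculation gives a barrier that comes to 25.0 kcal/mol in electronic energy above the complex of the two partners at B3LYP-D3(BJ)/ma-def2-SVP (with p functions on hydrogen) in a conductor-like polarizable continuum model of acetonitrile. Beside it I set a barrier that comes to 28.9 kcal/mol in electronic energy above the complex of the two partners at ωB97M-V/def2-TZVP//B3LYP-D3(BJ)/ma-def2-SVP (with p functions on hydrogen) in a conductor-like polarizable continuum model of acetonitrile.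

I take that height and go on toward the product end. Once more I read S3-C2 and C2-N1. At 97% of the stretch of the path in which the bonds change, the electronic energy at B3LYP-D3(BJ)/ma-def2-SVP (with p functions on hydrogen) in a conductor-like polarizable continuum model of acetonitrile is 5.2 kcal/mol above the complex of the two partners, with S3-C2 at 1.96 Å (bond order 0.95), C2-N1 at 2.50 Å (0.05).

From the point at 97% of that stretch the energy has 10.3 kcal/mol yet to fall to the minimum at the product end of the path. The calculation finds a reaction energy that comes to -5.1 kcal/mol in electronic energy between the minima at the two ends of the path at B3LYP-D3(BJ)/ma-def2-SVP (with p functions on hydrogen) in a conductor-like polarizable continuum model of acetonitrile.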